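Notes on the fork. The same two molecules, `O=[C:7]=[C:1](F)F` and `CN(C)C(=O)C[C:9]#[CH:3]`, can join in two ways, and what differs is which alkyne carbon ends up on which carbon of the fluorinated partner.

Reading the labels: C7 is the carbonyl carbon, doubly bonded to oxygen and to C1, and C1 carries both fluorines. In the alkyne, C3 is the terminal carbon with its hydrogen, and C9 is the inner carbon, which carries the methylene group leading on to the dimethylamide group.

The unsubstituted carbon to carbonyl carbon path is drawn `O=[C:7]=[C:1](F)F.CN(C)C(=O)C[C:9]#[CH:3]>>CN(C)C(=O)C[C:9]1=[CH:3][C:7](=O)[C:1]1(F)F`. Its new bonds are C7-C3 and C1-C9. The substituted carbon to carbonyl carbon path is drawn `O=[C:7]=[C:1](F)F.CN(C)C(=O)C[C:9]#[CH:3]>>CN(C)C(=O)C[C:9]1=[CH:3][C:1](F)(F)[C:7]1=O`. Its new bonds are C7-C9 and C1-C3. The pairings are crossed: each alkyne carbon meets C7 on one path and C1 on the other.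

Both products hold a four-membered ring. Two bonds form on each path, and C1-C7 drops to a single bond. The bond between C3 and C9, triple in the alkyne, is drawn double in either ring. What differs between the rings is what the carbonyl carbon is bonded to. On the unsubstituted carbon path, C7 is bonded to the ring carbon with the hydrogen, and C1 to the ring carbon with the side chain. On the substituted carbon path, C7 is bonded to the ring carbon with the side chain, and C1 to the ring carbon with the hydrogen.

For the bonds, one convention: bond orders are Wiberg bond orders in the IAO basis, at B3LYP-D3(BJ)/def2-SVP.

Open points for each path: How far have the two new bonds come at the transition state? Do they come along evenly, and is the picture alike on the two paths? How high is each barrier? Do the two products differ in energy?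

Start with the unsubstituted carbon to carbonyl carbon path. Its optimised transition state has lengths of 2.81 Å for C1-C9 and 1.98 Å for C7-C3 at the transition state of the unsubstituted carbon to carbonyl carbon path. In terms of bond order, C7-C3 stands at 33% of its change in bond order, while C1-C9 stands at 7% of its change in bond order.

Now the crossed pairing. On the substituted carbon to carbonyl carbon path, the optimised structure has lengths of 2.71 Å for C1-C3 and 1.93 Å for C7-C9 at the transition state of the substituted carbon to carbonyl carbon path. On the same scale, C7-C9 stands at 35% of its change in bond order, while C1-C3 stands at 9% of its change in bond order.

Next, the heights. Energies are given in electronic energy at ωB97M-V/def2-TZVP//B3LYP-D3(BJ)/def2-SVP in the gas phase and a barrier is counted from the separated molecules, unless something else is named.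

Setting the two paths side by side, from the substituted carbon to carbonyl carbon path to the unsubstituted carbon to carbonyl carbon path the barrier in electronic energy above the separated molecules at ωB97M-V/def2-TZVP//B3LYP-D3(BJ)/def2-SVP in the gas phase goes down by 1.8 kcal/mol, from 6.8 kcal/mol to 5.0 kcal/mol.

For the verdict, the unsubstituted carbon to carbonyl carbon path is favoured over the substituted carbon to carbonyl carbon path, of the paths computed.

Do the two rings differ in energy? In the calculation, the reaction energy in electronic energy between the separate, relaxed molecules of the two sides at ωB97M-V/def2-TZVP//B3LYP-D3(BJ)/def2-SVP in the gas phase on the substituted carbon to carbonyl carbon path, -74.1 kcal/mol, and that on the unsubstituted carbon to carbonyl carbon path, -74.0 kcal/mol, are about the same.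

With the heights in place, the transition states themselves come back. Which new bond has come further on each path? C7-C3 is further along than C1-C9 at the transition state of the unsubstituted carbon to carbonyl carbon path. On the crossed pairing, at the transition state of the substituted carbon to carbonyl carbon path, C7-C9 is further along than C1-C3.

And where along the way do the two saddle points stand? The transition state is early in both paths.

One more look at the two barriers. The barrier in electronic energy above the separated molecules at B3LYP-D3(BJ)/def2-SVP in the gas phase on the unsubstituted carbon to carbonyl carbon path, -0.9 kcal/mol, is lower than that on the substituted carbon to carbonyl carbon path, 2.2 kcal/mol.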